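The forecaster could see two structures, the atom labels and the list of bonds that change, and it could see no energy, no length and no bond order of the calculation. Those structures, with labels on the reacting atoms, make up the step `C[C:1](=[O:3])[C@H:5]1[N:4](C)[CH2:9]1>>C[C@H:1]1[O:3][C@@H:5]1/[CH:9]=[N:4]/C`. What can anyone read off this drawing? On the left stands a three-membered ring of N4, C5 and C9, with a methyl group on N4 and an acetyl group on C5, and the carbonyl of that acetyl group is C1 and O3. On the right stands a three-membered ring of C1, O3 and C5, with H9 and a methyl group on C1, while C5 carries C9, which is doubly bonded to N4. C1-H9 and C5-O3 form. C9-H9 and N4-C5 break. N4-C9 rises to a double bond, and C1-O3 drops to a single bond.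

What can be reasoned from the drawing alone? The forecaster pictured H9 moving as a hydride from C9 onto C1. It reasoned that the lone pair on N4 would push toward C9 while O3 attacked C5 from the back side. The forecaster argued that one three-membered ring would merely be traded for another. It reasoned that a hydride crossing a rigid arrangement, with no outside help, would make the step costly. Those costs should set the barrier, and the forecaster guessed a figure for it. The forecaster expected the transfer of H9 to be roughly midway, with C1-H9 still stretched. C5-O3 should still be rather long, and the attack of O3 should trail the shift of H9. The forecaster expected the transition state to sit in the middle of the path.

Each of these claims needs its own test, and the height of the step comes first. Energies are given in electronic energy at ωB97M-V/def2-TZVP//B3LYP-D3(BJ)/def2-SVP in the gas phase, unless something else is named, and a barrier is counted from the minimum at the reactant end of the path. With the saddle point and the minima on both sides kept as optimised at B3LYP-D3(BJ)/def2-SVP, the barrier in electronic energy above the minimum at the reactant end of the path in the gas phase comes to 87.3 kcal/mol at B3LYP-D3(BJ)/def2-SVP, 91.5 kcal/mol at M06-2X/def2-TZVP and 89.8 kcal/mol at ωB97M-V/def2-TZVP. The blind forecast of 48.0 kcal/mol for the barrier in electronic energy above the minimum at the reactant end of the path at ωB97M-V/def2-TZVP//B3LYP-D3(BJ)/def2-SVP in the gas phase was 41.8 kcal/mol too low. Between the ends of the path lies a reaction energy in electronic energy between the minima at the two ends of the path at ωB97M-V/def2-TZVP//B3LYP-D3(BJ)/def2-SVP in the gas phase that comes to 2.6 kcal/mol.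

Where is H9 at the top of the climb? The reacting atoms form a ring of six atoms at the transition state. For the bond that H9 leaves, the optimised structures have a C9-H9 distance of 1.10 Å at the reactant end of the path, then a C9-H9 distance of 2.31 Å at the transition state. Where H9 lands, the reference is a C1-H9 distance of 1.10 Å at the product end of the path, beside a C1-H9 distance of 1.18 Å at the transition state. The forecast of 1.40 Å for C1-H9 was 0.22 Å too long. And the closing of the new ring? Here the reference is a C5-O3 distance of 1.43 Å at the product end of the path, beside a C5-O3 distance of 2.28 Å at the transition state. The forecast of 2.05 Å for C5-O3 was 0.23 Å too short. The ring that opens remains to be checked: the calculation has an N4-C5 distance of 1.46 Å at the reactant end of the path, then an N4-C5 distance of 1.61 Å at the transition state.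

Distances alone leave a question open: how far has each bond come? Bond orders are Wiberg bond orders in the IAO basis and charges are IAO charges, at B3LYP-D3(BJ)/def2-SVP. Among the forming bonds, the bond order of C5-O3 at the transition state, 0.16, is smaller than that of C1-H9, 0.79. Among the breaking bonds, the bond order of C9-H9 at the transition state, 0.06, is smaller than that of N4-C5, 0.73. The remaining two bonds show a bond order of 1.61 for N4-C9 at the transition state and a bond order of 1.27 for C1-O3.

What do the charges on the carbonyl atoms do? O3 carries -0.40 e on O3 at the reactant end of the path, then -0.64 e on O3 at the transition state. C1 carries 0.36 e on C1 at the reactant end of the path, then 0.18 e on C1 at the transition state.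

A common scale for all four bonds is still needed. C1-H9 has made 85% of its change in bond order, and C9-H9 has made 94% of its change in bond order. For the other pair, C5-O3 has made 11% of its change in bond order, and N4-C5 has made 23% of its change in bond order. The four forming and breaking bonds have made 53% of their change in bond order on average. On the place of the saddle along the path, the blind forecast that the transition state would be central holds: the transition state is central.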